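`[CH:4]#[N+:8][S-:9].C[C:6](C)=[CH:1]c1c(F)c(F)c(F)c(F)c1F>>C[C:6]1(C)[S:9][N:8]=[CH:4][C@@H:1]1c1c(F)c(F)c(F)c(F)c1F`

`[CH:4]#[N+:8][S-:9].C[C:6](C)=[CH:1]c1ccccc1Cl>>C[C:6]1(C)[S:9][N:8]=[CH:4][C@@H:1]1c1ccccc1Cl`

The two reactions drawn here belong to one class: read from left to right, each is a 1,3-dipolar cycloaddition of a nitrile sulfide to an alkene.

Both the pentafluorophenyl member and the 2-chlorophenyl member start from one and the same nitrile sulfide, a three-atom chain of C4, N8 and S9 with a hydrogen on C4, a triple bond C4-N8, a formal positive charge on N8 and a formal negative charge on S9. The alkene has the same core in both: C6 carries two methyl groups, C1 carries one hydrogen and an aryl ring, and C1-C6 is the double bond. The bond changes as drawn are the same in the two reactions. C4-C1 forms and S9-C6 forms, so both ends of the chain become bound to the alkene. C1-C6 drops to a single bond, and C4-N8 stands as a double bond in the product. The one group that is changed is the aryl ring on C1. In the pentafluorophenyl member, fluorine occupies all five free positions of the phenyl ring. In the 2-chlorophenyl member, the phenyl ring has a single chlorine, on the ring carbon next to the one bound to C1. This group therefore sits directly on an atom that gains a bond, and C6 is its neighbour. Each product is a five-membered ring of one sulfur, one nitrogen and three carbons. Its atoms run C6, S9, N8, C4, C1 and back to C6.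

Both members' barriers are counted from the separated molecules; one set of geometries, from B3LYP-D3(BJ)/def2-SVP, serves both kinds of energy, and the harmonic frequencies come from there too; the level B3LYP-D3(BJ)/def2-SVP and the gas phase apply to every barrier here; a gap is called only where it is larger than 1.0 kcal/mol; to get the zero-point-corrected energy, the harmonic vibrations' zero-point energy is added to the electronic energy. The barriers in electronic energy are 6.0 kcal/mol for the pentafluorophenyl member and 4.6 kcal/mol for the 2-chlorophenyl member, a gap of 1.4 kcal/mol with the 2-chlorophenyl member as the lower. In the zero-point-corrected energy, the pentafluorophenyl member has a barrier of 7.1 kcal/mol and the 2-chlorophenyl member one of 5.7 kcal/mol, a gap of 1.4 kcal/mol with the 2-chlorophenyl member as the lower. With the change of the kind of energy the pentafluorophenyl member's barrier moves by +1.1 kcal/mol and the 2-chlorophenyl member's by +1.1 kcal/mol; the gap, the 2-chlorophenyl member's barrier less the pentafluorophenyl member's, stays at -1.4 kcal/mol: unchanged to the tenth. Across 522 counted pairs of 364 reactions in this class, the sizes of the moves have these medians: 1.1 kcal/mol for a barrier, 0.1 kcal/mol for a gap; for eight of ten gaps the move is 0.3 kcal/mol or less; among the 284 pairs with a called gap in electronic energy the order is the same in the zero-point-corrected energy for 270, the other way round for none and too close to call for 14; this pair is one of those counted. Should a further pair of this class come up, take the gap in electronic energy as the estimate of the gap in the zero-point-corrected energy, usually to within 0.3 kcal/mol; the barriers themselves move at least twice as far: 1.1 kcal/mol in the median against 0.1 kcal/mol; these numbers leave aside how near the harmonic treatment comes to the truth. The gap of this pair moves by 0.0 kcal/mol, which lies within the 0.3 kcal/mol that covers eight cases of ten; the pair's order holds: the 2-chlorophenyl member has the lower barrier in electronic energy and in the zero-point-corrected energy.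

How often such an estimate holds was counted on some computed cases of the class; for further cases it may hold less often.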